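As drawn, `C1CC(C[CH2:3][N+:2]#[C-:7])C1>>C1CC(C[CH2:3][C:7]#[N:2])C1` has the methylene carbon C3 at the reacting end of the chain, with a second methylene carbon on one side of it and the nitrogen N2 of the isocyano group on the other. As drawn, from left to right, this step is a rearrangement of an isocyanide to a nitrile. N2 bears a formal positive charge and stands between C3 and C7. C7 is the terminal carbon of the group: it bears a formal negative charge and is bonded to N2 alone, through a triple bond. C3 carries two hydrogens, and the drawn product keeps both of them on it. Beyond the unlabelled second methylene carbon, the chain ends on a cyclobutane ring, attached through a ring carbon that carries one hydrogen. This ring has four carbon atoms, and it appears on both sides of the arrow with the same bonds.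

Each side of the arrow shows a single molecule, and the two hold the same atoms, among them seven carbons and one nitrogen. Two bonds change in this step. C3-N2 breaks, and C3-C7 forms. Both bonds end at C3, which stays attached to the second methylene carbon and to its two hydrogens, while its remaining bond is to N2 on the left of the arrow and to C7 on the right. The product, `[N:2]#[C:7][CH2:3]CC1CCC1`, is new in its cyano group: C7 now bears C3 and N2, N2 is terminal and bonded to C7 alone, and both atoms are free of formal charge. The triple bond between these two atoms is drawn on both sides of the arrow.

Counted from the reactant at its lowest located minimum; in this class one molecule passes through the saddle point; all at B3LYP-D3(BJ)/def2-SVP, geometries and harmonic frequencies too, as an ideal gas at 298.15 K and 1 atm. Added here are the changes in zero-point energy and thermal enthalpy and the entropy term, which is minus the temperature times the change in entropy. The barrier goes from 43.3 kcal/mol in electronic energy to 41.5 kcal/mol in free energy: by -1.8 kcal/mol. In the 192 reactions counted for this class the median correction is -1.5 kcal/mol, four in five from -1.9 kcal/mol to -1.3 kcal/mol; here it lies inside that range. Among these reactions a correction of -1.5 kcal/mol brought the electronic barrier to the one in free energy, within a margin of 0.4 kcal/mol, in at least four cases in five. What the median correction gives here, 41.8 kcal/mol, misses the computed 41.5 kcal/mol by 0.3 kcal/mol: inside the margin.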